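`CC(C)O[C:9]1=[C:3](C(F)(F)F)[C@H:1]2CC[C@@H:5]1[C:7]2=[O:2]`

I start with the atoms. C7 is a ketone carbon, double-bonded to O2, and it is joined to two ring carbons, C1 and C5. Each of those two carries one hydrogen. C3 is bonded to C1 and bears the trifluoromethyl group. C9 is bonded to C5 and bears the isopropoxy group. C3 and C9 share the drawn double bond. A chain of two methylene groups links C1 and C5 as well. Now I write the whole change down: `CC(C)O[C:9]1=[C:3](C(F)(F)F)[C@H:1]2CC[C@@H:5]1[C:7]2=[O:2]>>CC(C)O[C:9]1=[CH:5]CC[CH:1]=[C:3]1C(F)(F)F.[C-:7]#[O+:2]`. As drawn, from left to right, this step is a cheletropic loss of carbon monoxide from a cyclic ketone to a diene.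

I go through the bonds one by one. C1-C7 breaks. C5-C7 breaks. C1-C3 rises to a double bond. C9-C5 rises to a double bond. C3-C9 drops to a single bond. C7-O2 goes from the double bond drawn in the ketone to the triple bond drawn in carbon monoxide. The ring of the diene has six atoms.

That settles the drawing. What stays open is energy. How high is the saddle point on this path? What does "the barrier" come to in each kind of energy? Where does the path end?

I fix my convention now: unless the sentence names something else, read every energy as electronic energy at ωB97M-V/def2-TZVP on geometries from B3LYP-D3(BJ)/def2-SVP in the gas phase and every barrier as measured from the reactant at its lowest located minimum. I begin with the bare electronic energy, and the saddle point stands at a barrier of 37.2 kcal/mol in electronic energy above the reactant at its lowest located minimum at ωB97M-V/def2-TZVP//B3LYP-D3(BJ)/def2-SVP in the gas phase. Zero-point energy is my next stop. Here the step carries a barrier of 34.5 kcal/mol in electronic energy with zero-point energy above the reactant at its lowest located minimum at ωB97M-V/def2-TZVP//B3LYP-D3(BJ)/def2-SVP in the gas phase.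

The enthalpy of activation is the enthalpy difference between the saddle point and the reactant, with the vibrational, rotational and translational terms and the pressure-volume term included in each. I write down a barrier of 35.0 kcal/mol in enthalpy above the reactant at its lowest located minimum at ωB97M-V/def2-TZVP//B3LYP-D3(BJ)/def2-SVP in the gas phase.

On to free energy. The harmonic treatment gives a barrier of 33.9 kcal/mol in free energy (harmonic, 1 atm) above the reactant at its lowest located minimum at ωB97M-V/def2-TZVP//B3LYP-D3(BJ)/def2-SVP in the gas phase. Now I treat the low modes separately, and I note a barrier of 34.1 kcal/mol in free energy (low modes after Grimme, 1 atm) above the reactant at its lowest located minimum at ωB97M-V/def2-TZVP//B3LYP-D3(BJ)/def2-SVP in the gas phase.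

The standard state is the last thing I switch. For the low-mode treatment I now have a barrier of 34.1 kcal/mol in free energy (low modes after Grimme, 1 M) above the reactant at its lowest located minimum at ωB97M-V/def2-TZVP//B3LYP-D3(BJ)/def2-SVP in the gas phase. For the harmonic treatment I have a barrier of 33.9 kcal/mol in free energy (harmonic, 1 M) above the reactant at its lowest located minimum at ωB97M-V/def2-TZVP//B3LYP-D3(BJ)/def2-SVP in the gas phase.

Now the end of the path. The step has a 4.6 kcal/mol reaction energy in electronic energy between the minima at the two ends of the path at ωB97M-V/def2-TZVP//B3LYP-D3(BJ)/def2-SVP in the gas phase. The same step shows a 6.5 kcal/mol reaction energy in electronic energy between the minima at the two ends of the path at B3LYP-D3(BJ)/def2-SVP in the gas phase.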